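Take the step `Cl[C:7]([CH:2]=[CH2:6])=[CH2:1].c1coc([C:3](c2ccco2)=[S:9])c1>>Cl[C:7]1=[CH:2][CH2:6][C:3](c2ccco2)(c2ccco2)[S:9][CH2:1]1`: which of the two new bonds, C6-C3 or C1-S9, comes first? As drawn, from left to right, this step is a hetero-Diels-Alder reaction of a diene with a thiocarbonyl compound. Partner A is `[CH2:6]=[CH:2][C:7](=[CH2:1])Cl`, which bears C1, C2, C6 and C7, and partner B is `[S:9]=[C:3](c1ccco1)c1ccco1`, which bears C3 and S9.

Partner A has two methylene ends, C1 and C6. C7 bears the chlorine and is bonded to C1, while C2 bears one hydrogen and is bonded to C6. In partner B, C3 bears two furyl groups and is double-bonded to S9. Two bonds form, C6-C3 and C1-S9. C2-C7 rises to a double bond, and C6-C2, C7-C1 and C3-S9 each drop to a single bond. The product holds a six-membered ring with one sulfur atom in it. The chlorine stays on its carbon. Which partner gives electrons, and what does it cost to bend each one into shape? The drawing leaves both open.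

Charges are IAO charges and bond orders are Wiberg bond orders in the IAO basis, at B3LYP-D3(BJ)/def2-SVP. How far apart are the reacting atoms at the saddle point? The optimised structure has lengths of 2.68 Å for C6-C3 and 2.08 Å for C1-S9 at the transition state. The same two bonds come to C6-C3 at 1.56 Å at the product end of the path and C1-S9 at 1.85 Å. How far has each bond come in order? C6-C3 has covered 20% of the way to its product bond order at the transition state, while C1-S9 has covered 65% of the way to its product bond order. And the sequence along the path? Along the path C1-S9 changes before C6-C3. Where between reactant and product does the saddle point lie? The two forming bonds have made 43% of their change in bond order on average at the transition state, and this is a central transition state. Is the path broken into stages? The path has a single stage.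

Now the electrons. Two orbital gaps frame the question: the gap from the HOMO of partner A to the LUMO of partner B at B3LYP-D3(BJ)/def2-SVP, 4.0 eV, is smaller than the gap from the HOMO of partner B to the LUMO of partner A at B3LYP-D3(BJ)/def2-SVP, 4.6 eV. In the flow of charge, partner A has given up 0.04 e of charge at the transition state, and partner B has taken up 0.04 e of charge at the transition state. Inside partner B, the path opens with a charge of -0.16 e on S9 at the reactant end of the path, and the saddle point carries a charge of 0.07 e on S9 at the transition state.

How high is the climb? Unless something else is named, barriers are counted from the separated molecules and given in electronic energy, in the gas phase, at ωB97M-V/def2-TZVP//B3LYP-D3(BJ)/def2-SVP. Here the calculation gives a barrier of 14.1 kcal/mol above the separated molecules, in electronic energy at ωB97M-V/def2-TZVP//B3LYP-D3(BJ)/def2-SVP in the gas phase. What does it cost to bend each partner into shape? The electronic distortion energy of partner B at B3LYP-D3(BJ)/def2-SVP in the gas phase, 3.8 kcal/mol, is smaller than that of partner A, 19.5 kcal/mol. The 19.5 kcal/mol of electronic energy to distort partner A, the 3.8 kcal/mol of electronic energy to distort partner B and the electronic interaction energy of -15.8 kcal/mol between them add up to the barrier of 7.5 kcal/mol in electronic energy above the separated molecules at B3LYP-D3(BJ)/def2-SVP in the gas phase. Where does the step end? The calculated endpoint is a reaction energy of -36.7 kcal/mol between the separate, relaxed molecules of the two sides, in electronic energy at ωB97M-V/def2-TZVP//B3LYP-D3(BJ)/def2-SVP in the gas phase.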